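`CC[N+:2](=[CH2:8])[O-:6].FC(F)[C:4]#[CH:9]>>CC[N:2]1[CH2:8][CH:9]=[C:4](C(F)F)[O:6]1`

`CC[N+:2](=[CH2:8])[O-:6].Clc1cccc([C:4]#[CH:9])c1>>CC[N:2]1[CH2:8][CH:9]=[C:4](c2cccc(Cl)c2)[O:6]1`

Read from left to right, both reactions drawn here are of one class: each is a 1,3-dipolar cycloaddition of a nitrone to an alkyne.

One group is changed between the two structures: C4 of the alkyne bears a difluoromethyl group in the difluoromethyl member and a 3-chlorophenyl group in the 3-chlorophenyl member, whose chlorine stands meta to the ring carbon bonded to C4. Everything else in the drawings is common to the two members. The alkyne is terminal in both, with its triple bond C9-C4 and a hydrogen on C9. The other molecule, also common to both, is a nitrone: N2 bears an ethyl group and the formal positive charge, is double-bonded to the methylene carbon C8, and is single-bonded to O6, which bears the formal negative charge. In each member two new bonds form, C8-C9 and O6-C4, and no bond breaks as drawn. C8-N2 drops to a single bond, and C9-C4 drops to a double bond. The changed group sits directly on a reacting atom, C4, which gains the new bond to O6. Each product is a neutral five-membered ring of N2, C8, C9, C4 and O6, with the ethyl group on N2 and the changed group on C4, next to the ring oxygen O6.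

Both members' barriers are counted from the separated molecules; no lower barrier is named where the two lie within 1.0 kcal/mol; every barrier below is an electronic energy in the gas phase; the geometries come from B3LYP-D3(BJ)/def2-SVP for both levels.

At B3LYP/def2-SVP the calculation gives 9.5 kcal/mol for the difluoromethyl member and 14.0 kcal/mol for the 3-chlorophenyl member; the difluoromethyl member's is the lower by 4.5 kcal/mol.

At B3LYP-D3(BJ)/def2-SVP one finds a barrier of 3.1 kcal/mol for the difluoromethyl member and of 6.5 kcal/mol for the 3-chlorophenyl member; between the two lies a gap of 3.4 kcal/mol, the difluoromethyl member being the lower.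

Going from B3LYP/def2-SVP to B3LYP-D3(BJ)/def2-SVP, the barrier of the difluoromethyl member moves by -6.4 kcal/mol, that of the 3-chlorophenyl member by -7.5 kcal/mol: the gap (the 3-chlorophenyl member's barrier less the difluoromethyl member's) goes from +4.5 kcal/mol to +3.4 kcal/mol and so moves by 1.1 kcal/mol.

For the 334 pairs counted in this class, which 339 reactions make up, the same change of level moves a barrier by 7.4 kcal/mol in the median and a pair's gap by 0.6 kcal/mol, sizes without sign; eight of ten gaps move by 1.1 kcal/mol or less; the order that is called at B3LYP/def2-SVP, in 221 pairs, stands at B3LYP-D3(BJ)/def2-SVP in 190, is turned round in 2 and is too close to call in 29; the count takes in this pair too.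

When a further pair of the class is taken up, the gap at B3LYP/def2-SVP carries over to B3LYP-D3(BJ)/def2-SVP as it is, within 1.1 kcal/mol in eight cases of ten; against a gap's 0.6 kcal/mol, a barrier's own median move is 7.4 kcal/mol: twice as much or more; none of these numbers says how accurate either level is.

The gap of this pair moves by 1.1 kcal/mol, which lies within the 1.1 kcal/mol that covers eight cases of ten; the pair's order holds: the difluoromethyl member has the lower barrier at B3LYP/def2-SVP and at B3LYP-D3(BJ)/def2-SVP.

How often such an estimate holds was counted on some computed cases of the class; for further cases it may hold less often.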